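Notes to self, two drawings to keep side by side: `CC(C)[N+:11](N)([O-:7])[CH3:4]>>CC(C)[N:11](N)[O:7][CH3:4]` and `[H]/N=[CH:6]/[CH:8]=[C:3]=N>>[H]/N=[CH:3]\[CH:8]=[C:6]=N`. How do the barriers of the methyl shift from nitrogen to oxygen and of the hydrogen shift between two carbons stand against each other in electronic energy, and how do they stand once the free energy is reached?

Left drawing, the first reaction. The reactant `CC(C)[N+:11](N)([O-:7])[CH3:4]` has seven heavy atoms and no ring. Its centre is N11, which carries four groups: an isopropyl group, an amino group, the methyl carbon C4 and the oxygen O7. N11 bears a formal plus and O7 a formal minus, on two neighbouring atoms of a molecule that is neutral overall. Now the change. C4-N11 breaks. C4-O7 forms. The methyl group moves from the nitrogen to the oxygen right beside it, and the bond between N11 and O7 stands on both sides of the arrow. The product `CC(C)[N:11](N)[O:7][CH3:4]` has N11 with three groups: the isopropyl group, the amino group and a methoxy group, which is O7 bearing C4. What is there at the end that was not there at the start: a carbon-oxygen bond, an oxygen with two bonded neighbours in place of one, and a structure drawn with no formal charges at all. What has gone: the nitrogen's fourth group and both charges. The isopropyl group, the amino group and the bond between the two nitrogens come through untouched.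

Counting bonds to hydrogen on this molecule: seven on the isopropyl group, three on the methyl group, two on the amino group, twelve altogether. The product has the same twelve, the three of the methyl group now sitting on a methoxy carbon. Each of the two bonds that change here joins two heavy atoms.

Right drawing, the second reaction. The reactant `[H]/N=[CH:6]/[CH:8]=[C:3]=N` has five heavy atoms in an open chain: a nitrogen, three carbons in a row, a nitrogen. Reading along it: a nitrogen with its hydrogen, double-bonded to C6; C6 carries H6 and a single bond to C8; C8 carries a hydrogen of its own and a double bond to C3; C3 carries a double bond to the second nitrogen, which has one hydrogen too. C3 has no hydrogen in the reactant and stands between two double bonds. Nothing in this structure has a formal charge. Now the change. C6-H6 breaks. C3-H6 forms. C6-C8 rises to a double bond. C8-C3 drops to a single bond. H6 moves from C6 to C3, with C8 in between, and the reacting atoms form a ring of four atoms at the transition state. The product `[H]/N=[CH:3]\[CH:8]=[C:6]=N` has C3 bearing the former H6, a double bond to its nitrogen and a single bond to C8, while C6 is now the carbon with no hydrogen, standing between two double bonds. The two ends of the carbon row have traded places. Read without labels, `[H]/N=C/C=C=N` and `[H]/N=C\C=C=N` have the same atoms in the same order, and they differ in the drawn arrangement at the carbon-nitrogen double bond. Bonds to hydrogen: four on each side, two to carbon and two to nitrogen.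

Now the two side by side, from the drawings alone. In each, one group changes its partner inside a single molecule: a methyl carbon in the first reaction, a hydrogen in the second reaction. The two routes differ in where the moving group lands. In the first reaction it passes between two bonded neighbours, a nitrogen and an oxygen; in the second reaction it passes between two carbons with a third carbon in between. The first reaction starts from a structure with two formal charges and ends with none, and its drawings hold single bonds throughout. The second reaction carries no formal charge on either side and holds three double bonds on both. The first reaction's product has a new connectivity, with the methyl carbon on a different atom; the second reaction's product has the connectivity of its reactant. In the first reaction two bonds change, one breaking and one forming; in the second reaction four change, counting the two that trade double and single character. Reading the two arrows for what they do with atoms, one or more of the bonds that form or break in the second reaction end at a hydrogen atom, in the first reaction none does; both start from one molecule and end as one; the two are paired because their electronic barriers lie within 5.0 kcal/mol, their heavy atoms within three, they share no molecule and are not of one class.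

Each arrow is one step in the calculation: a reactant, one saddle point, a product. All barriers here stand at ωB97M-V/def2-TZVP on geometries from B3LYP-D3(BJ)/def2-SVP in the gas phase; each barrier is counted from the minimum at the reactant end of the path. Temperature 298.15 K; zero-point and thermal terms from a frequency calculation at B3LYP-D3(BJ)/def2-SVP. The first reaction's barrier in kcal/mol: electronic energy 61.5; with zero-point energy 59.1; enthalpy 59.3; free energy (harmonic, 1 atm) 58.7; free energy (low modes after Grimme, 1 M) 58.7. The second reaction's barrier in kcal/mol: electronic energy 63.0; with zero-point energy 58.8; enthalpy 58.7; free energy (harmonic, 1 atm) 59.1; free energy (low modes after Grimme, 1 M) 59.0. From 1 atm to 1 M neither free-energy barrier moves: in each reaction one species becomes one saddle point. Apart from the standard state, the last step moves the first reaction's barrier by about 0.0 and the second's by about 0.0 kcal/mol: the low modes' treatment after Grimme.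

In electronic energy the second reaction's barrier is the higher by 1.5 kcal/mol; in free energy (low modes after Grimme, 1 M) the two lie within 1.0 kcal/mol of each other: the gap has closed to within that mark. Step by step, the first reaction's barrier less the second's changes by +1.8 with zero-point energy, by +0.3 on the way to enthalpy, by -1.0 on the way to free energy and by +0.1 kcal/mol in the last step: together +1.2 kcal/mol, from -1.5 kcal/mol in electronic energy to -0.3 kcal/mol in free energy (low modes after Grimme, 1 M); a plus raises the first reaction's barrier against the second's. Of the four steps zero-point energy moves the gap most; that step leads in 74 of every 100 pairs of this kind (a hydrogen at the changing bonds in one reaction alone; both from one molecule to one) drawn as this one is, computed alike, in which one step leads at all; what zero-point energy gives, the step to free energy takes back in part. With zero-point energy the second reaction's barrier changes by -4.2 and the first reaction's by -2.4 kcal/mol: the lower step, by 1.8 kcal/mol, is the second reaction's.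

C6-H6 joins H6 to C6, at one end of the row of three carbons and next to the nitrogen there. Above 2,500 cm-1 the first reaction has twelve modes in the reactant and twelve at the saddle point, the second four and three; in both the first count equals the number of bonds to hydrogen atoms; C6-H6, the one bond to hydrogen that breaks in the second reaction, stands beside one such mode that is missing at its saddle point; the first reaction has no bond to hydrogen that breaks and keeps every such mode. Sort the stretches of the drawn bonds to hydrogen apart from everything else, and the modes above 2,500 cm-1 move the first reaction's barrier by -0.7 and the second's by -4.1 kcal/mol: the second reaction's part is the lower by 3.4 kcal/mol; all other modes together move the first's by -1.7 and the second's by -0.1 kcal/mol. In the second reaction H6 is the hydrogen at the changing bonds, and in this pair, as in 79 of 100 of its kind, the lower zero-point step is that of the reaction with a hydrogen among the atoms whose bonds form or break; here every pair of the kind is counted, whichever step leads, and only the two zero-point steps are compared. In the second reaction one stretch of a bond to hydrogen, a mode above 2,500 cm-1, is there in the reactant and not at the saddle point: that of the bond that breaks; its zero-point energy comes off the barrier; all other modes together take back 1.6 kcal/mol of the 3.4 kcal/mol that the modes above 2,500 cm-1 put between the two zero-point steps.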